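`C[N:2]=[C:6]=[N:7]C(F)(F)F.[O:8]=[CH:5][OH:10]`

N7-H10 and C6-O8 have to form, and O10-H10 has to break. H10 passes from O10 to N7, and O8 attaches to C6. The reaction as drawn is `C[N:2]=[C:6]=[N:7]C(F)(F)F.[O:8]=[CH:5][OH:10]>>C/[N:2]=[C:6](/[NH:7]C(F)(F)F)[O:8][CH:5]=[O:10]`.

As drawn, from left to right, this step is an addition of a carboxylic acid to a carbodiimide over a ring of six, giving the O-acylisourea.

In the carbodiimide, C6 stands between N2 and N7 and is double-bonded to each; N2 bears a methyl group and N7 a trifluoromethyl group. In the acid, C5 carries a hydrogen, the double-bonded oxygen O8 and the hydroxyl oxygen O10, which holds H10. Bonds that remain change as well in the drawing: N7-C6 drops to a single bond, O8-C5 drops to a single bond, and C5-O10 rises to a double bond. In the product, C6 carries N2 by a double bond and both N7 and O8 by single bonds, and C5 carries O8 by a single bond and O10 by a double bond. The drawn structures give the two ends of the step and nothing between them.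

For what comes next, here the level is B3LYP-D3(BJ)/def2-SVP in the gas phase, energies are told in electronic energy and a barrier is measured from the complex of the two partners, save where something else is named. By bond order is meant the Wiberg bond order in the IAO basis, by charge the IAO charge. Now to N7-H10, C6-O8 and O10-H10: the point at 27% of the stretch of the path in which the bonds change has an electronic energy at B3LYP-D3(BJ)/def2-SVP in the gas phase of 9.9 kcal/mol above the complex of the two partners, with 1.58 Å for N7-H10 (bond order 0.19), 2.22 Å for C6-O8 (0.10), 1.01 Å for O10-H10 (0.66).

Where does the transition state lie? The transition state is reached at 55% of the stretch of the path in which the bonds change. How far have the bond changes come there? Judged by how far the bond changes have come at the transition state, 45% on average (under 40% early, over 60% late), the transition state is central; the per cent of the stretch says where it lies on the way, which is another measure.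

How high does that point stand? The calculation gives a barrier of 17.1 kcal/mol above the complex of the two partners, in electronic energy at B3LYP-D3(BJ)/def2-SVP in the gas phase. Beside it stands a barrier of 19.6 kcal/mol above the complex of the two partners, in electronic energy at ωB97M-V/def2-TZVP//B3LYP-D3(BJ)/def2-SVP in the gas phase.

Now the atom H10, held by O10 in the acid and by N7 in the product. Do N7-H10 and O10-H10 change together or one after the other? Along the path N7-H10 and O10-H10 change together. And how do these two bonds stand at the transition state? At the transition state, N7-H10 and O10-H10 are about equally far along. The path runs in one stage.

C6-O8 is the bond that joins the two molecules. Where along the stretch does it make its change? C6-O8 has made half of its change by 64% of the stretch of the path in which the bonds change.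

Then the same bonds again, N7-H10, C6-O8 and O10-H10: the point at 96% of the stretch of the path in which the bonds change has an electronic energy at B3LYP-D3(BJ)/def2-SVP in the gas phase of 1.3 kcal/mol above the complex of the two partners, with 1.02 Å for N7-H10 (bond order 0.78), 1.48 Å for C6-O8 (0.85), 1.67 Å for O10-H10 (0.09). The point at 96% of that stretch is not the path's end: its energy stands 4.0 kcal/mol above the minimum at the product end of the path. The step has a reaction energy of -2.7 kcal/mol between the minima at the two ends of the path, in electronic energy at B3LYP-D3(BJ)/def2-SVP in the gas phase.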